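`CC(C)[S@@:7]([S:1][CH2:9]C)=[O:4]`

Start with what stays the same in both reactions. You have an ethyl group on S1, a bond from S1 to S7, and an oxygen, O4, on S7. Here is the isopropyl member, as drawn: `CC(C)[S@@:7]([S:1][CH2:9]C)=[O:4]>>C[CH:9]=[S:1].CC(C)[S:7][OH:4]`. Here is its partner: `C[CH2:9][S:1][S@:7](c1cccc(C(F)(F)F)c1)=[O:4]>>C[CH:9]=[S:1].FC(F)(F)c1cccc([S:7][OH:4])c1`.

Read the arrow with me. What moves? H9 goes from C9 to O4: H9-O4 forms, H9-C9 breaks, and S1-S7 breaks as well. C9-S1 rises to a double bond, and S7-O4 drops to a single bond. All of this happens in the same step, and the reacting atoms H9, C9, S1, S7 and O4 form a ring of five atoms at the transition state.

And what differs? Only the group on S7: isopropyl in one reaction, 3-(trifluoromethyl)phenyl in the other. Where does that group sit relative to the reacting atoms? Directly on one of them, S7, an atom that loses its bond to S1.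

That leaves you with open questions. What happens to the barrier? How far has each bond come at the transition state? Where does the step end?

Take the barrier now, and fix the terms: unless something else is named, barriers are counted from the reactant at its lowest located minimum and given in electronic energy, in the gas phase, at ωB97M-V/def2-TZVP//B3LYP-D3(BJ)/def2-SVP. In the calculation, from the 3-(trifluoromethyl)phenyl member to the isopropyl member the barrier in electronic energy above the reactant at its lowest located minimum at ωB97M-V/def2-TZVP//B3LYP-D3(BJ)/def2-SVP in the gas phase goes down by 2.2 kcal/mol, from 29.5 kcal/mol to 27.3 kcal/mol.

Now look at each transition state, with a second convention in place: bond orders are Wiberg bond orders in the IAO basis, at B3LYP-D3(BJ)/def2-SVP. The group stands on S7. The bond to ask about next is S1-S7. How does it stand against H9-C9 in the 3-(trifluoromethyl)phenyl member? At the transition state of the 3-(trifluoromethyl)phenyl member, H9-C9 and S1-S7 are about equally far along. Then turn to the hydrogen on its way to oxygen: H9-O4 and H9-C9 are about equally far along at the transition state of the 3-(trifluoromethyl)phenyl member.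

And in the isopropyl member, what do the two bonds to H9 do? H9-C9 and H9-O4 are about equally far along at the transition state of the isopropyl member. Now set the members side by side, bond by bond: the two members are about the same in the mean share of their change in bond order that the three forming and breaking bonds have made, the share of its change in bond order that H9-O4 has made, the share of its change in bond order that H9-C9 has made, the share of its change in bond order that S1-S7 has made and the synchronicity, all at the transition state.

Where does each saddle point sit on the path? The transition state is central in both members. Where does the step end, once the two products have separated? The reaction energy in electronic energy between the separate, relaxed molecules of the two sides at ωB97M-V/def2-TZVP//B3LYP-D3(BJ)/def2-SVP in the gas phase for the 3-(trifluoromethyl)phenyl member, 19.6 kcal/mol, and that for the isopropyl member, 20.1 kcal/mol, are about the same.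

And the barriers at the level used for the geometries? The barrier in electronic energy above the reactant at its lowest located minimum at B3LYP-D3(BJ)/def2-SVP in the gas phase for the 3-(trifluoromethyl)phenyl member, 16.9 kcal/mol, and that for the isopropyl member, 17.7 kcal/mol, are about the same.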